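`CC(C)/[CH:6]=[S+:9]/[O-:1].C1CC([CH:5]=[CH2:2])C1>>CC(C)[C@@H:6]1[S:9][O:1][C@@H:5](C2CCC2)[CH2:2]1`

`CC(C)/[CH:6]=[S+:9]/[O-:1].CC(C)O[CH:5]=[CH2:2]>>CC(C)O[C@H:5]1[O:1][S:9][C@H:6](C(C)C)[CH2:2]1`

The two reactions drawn here belong to one class: read from left to right, each is a 1,3-dipolar cycloaddition of a sulfine (a thiocarbonyl oxide) to an alkene.

One thing differs between the two drawings: the group on C5 of the alkene. In the cyclobutyl member, C5 carries a cyclobutyl group, a saturated ring of four carbons attached through one of them. In the isopropoxy member, C5 carries an isopropoxy group, attached through its oxygen. C5 gains a new bond in both reactions, so the changed group sits directly on a reacting atom. Everything else in the reactants is shared. The sulfine has an isopropyl group on C6, a double bond from C6 to S9, a formal positive charge on S9 and a formal negative charge on O1. The alkene's other end, C2, is a plain methylene in both members. Two bonds form: C6-C2 and O1-C5. None breaks outright as drawn, but C6-S9 drops to a single bond and C2-C5 drops to a single bond. Each product is a saturated five-membered ring running O1, S9, C6, C2, C5 and back to O1. Its isopropyl group stays on C6, next to S9. C5 now holds O1 as well as the varied group, so in the isopropoxy member's product C5 bears two oxygens.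

The geometries come from B3LYP-D3(BJ)/def2-SVP for both levels; all barriers here are electronic energies in the gas phase; gaps of 1.0 kcal/mol or less are left uncalled; for either member a barrier is the height above the separated molecules. Each member's transition state is the exo one; the endo paths are not compared here.

The barriers at B3LYP-D3(BJ)/def2-SVP are 7.3 kcal/mol for the cyclobutyl member and 2.7 kcal/mol for the isopropoxy member: the isopropoxy member has the lower one, by 4.6 kcal/mol.

The cyclobutyl member comes to a barrier of 18.2 kcal/mol at ωB97M-V/def2-TZVP, the isopropoxy member to one of 14.1 kcal/mol: the two lie 4.1 kcal/mol apart, and the isopropoxy member has the lower barrier.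

The barriers move by +10.9 kcal/mol for the cyclobutyl member and by +11.4 kcal/mol for the isopropoxy member between B3LYP-D3(BJ)/def2-SVP and ωB97M-V/def2-TZVP; the gap between the two, counted as the isopropoxy member's barrier less the cyclobutyl member's, changes from -4.6 kcal/mol to -4.1 kcal/mol, by 0.5 kcal/mol.

Over 436 counted pairs, made of 356 reactions of this class, the same change of level moves a barrier by 11.6 kcal/mol in the median and a pair's gap by 0.7 kcal/mol, sizes without sign; eight of ten gaps move by 1.1 kcal/mol or less; of the 297 pairs whose gap is called at B3LYP-D3(BJ)/def2-SVP, the order is kept at ωB97M-V/def2-TZVP by 249, turned round by none and too close to call for 48; this pair is among those counted.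

For a further pair of this class, take the gap at B3LYP-D3(BJ)/def2-SVP as the estimate of the gap at ωB97M-V/def2-TZVP, usually to within 1.1 kcal/mol; against a gap's 0.7 kcal/mol, a barrier's own median move is 11.6 kcal/mol: twice as much or more; what is counted is how the change of level carries through a pair, not the error of either level.

This pair's gap moves by 0.5 kcal/mol, within the 1.1 kcal/mol that eight of ten keep; the pair's order holds: the isopropoxy member has the lower barrier at B3LYP-D3(BJ)/def2-SVP and at ωB97M-V/def2-TZVP.

How often such an estimate holds was counted on some computed cases of the class; for further cases it may hold less often.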